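The reactant side as drawn is one molecule, `C[N:6]([CH2:4][CH:7]=[CH2:1])[C:3](C(F)F)=[CH2:9]`: a tertiary amine whose nitrogen carries a methyl group, an allyl group and a vinyl carbon that also holds a difluoromethyl group. The product, `C/[N:6]=[C:3](/C(F)F)[CH2:9][CH2:1][CH:7]=[CH2:4]`, is an imine with a butenyl chain. One bond forms, C9-C1, and one bond breaks, N6-C4. The reacting atoms close a ring of six at the transition state, a boat.

Atom by atom, the IAO charge, at B3LYP-D3(BJ)/def2-SVP, in e at the reactant end of the path, then at the transition state, then at the product end: C9 -0.39, -0.31, -0.28; C3 0.06, 0.09, 0.14; N6 -0.18, -0.28, -0.26; C4 -0.14, -0.21, -0.29; C7 -0.14, -0.16, -0.12; C1 -0.29, -0.23, -0.23.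

N6 is the amine nitrogen of the drawing, placed between the methyl group, the allyl methylene and the vinyl carbon, and it ends as the imine nitrogen. In the calculation, the largest shift toward negative charge among the labelled atoms on the way to the transition state is N6's: 0.10 e.

Once more in the order reactant end of the path, transition state, product end, the bonds that change have these Wiberg orders (IAO basis, at B3LYP-D3(BJ)/def2-SVP): C9-C1 0.00, 0.29, 0.99; N6-C4 1.00, 0.39, 0.00; C3-N6 1.14, 1.42, 1.90; C4-C7 1.01, 1.43, 1.97; C9-C3 1.76, 1.49, 0.99; C7-C1 1.98, 1.55, 1.03.

N6-C4 ties the nitrogen to the allyl methylene, while C9-C1 joins the two terminal methylene carbons of the drawing, one from the enamine and one from the allyl group. For this pair the computed path shows that of the bonds that form or break, N6-C4, which breaks, has come furthest at the transition state, 61% of its change in bond order, and C9-C1, which forms, least, 29%.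

Over the bonds that form or break (C9-C1 and N6-C4), and not over those that only change their order, the synchronicity at the transition state comes to 0.65; at 1 all of them would have gone through the same share of their change in bond order.

In the mode that belongs to the single imaginary frequency of 418i cm-1 at the transition state, N6-C4 has the largest share of the stretching of the two forming and breaking bonds: 54%.

The Wiberg orders of an atom's own changing bonds, summed at the reactant end of the path, then at the transition state, then at the product end: N6 (N6-C4 and C3-N6): 2.14, 1.81, 1.90, with a value at the transition state that is neither its lowest nor its highest by as much as 0.10.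

For the passage of the allyl group from nitrogen to carbon, the calculation gives a barrier in electronic energy above the reactant at its lowest located minimum at ωB97M-V/def2-TZVP//B3LYP-D3(BJ)/def2-SVP in the gas phase that comes to 47.2 kcal/mol.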